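`CCC(=O)c1ccccc1[C:8]1=[CH:9][C:10](=[O:1])[C:7](=[O:2])[O:4]1>>CCC(=O)c1ccccc1[C:8]([CH:9]=[C:10]=[O:1])=[O:4].[C-:7]#[O+:2]`

`c1ccc([C:8]2=[CH:9][C:10](=[O:1])[C:7](=[O:2])[O:4]2)c(C2OCCO2)c1>>c1ccc([C:8]([CH:9]=[C:10]=[O:1])=[O:4])c(C2OCCO2)c1.[C-:7]#[O+:2]`

The two reactions drawn here belong to one class: read from left to right, each is a loss of carbon monoxide from a furan-2,3-dione to an alpha-oxoketene.

In the propanoyl member and the 1,3-dioxolan-2-yl member alike, the reacting part is a five-membered ring of C8, C9, C10, C7 and O4, with one ring oxygen and four ring carbons. C7 carries the exocyclic oxygen O2, C10 carries the exocyclic oxygen O1, and the two carbonyl carbons are bonded to each other. C7 is also bonded to the ring oxygen O4. C9 bears a hydrogen and is drawn doubly bonded to C8, and C8 carries a benzene ring. Two bonds break in both members: O4-C7 and C7-C10. Between the atoms that remain, no new connection is drawn. C7 departs from the ring with O2 as carbon monoxide, C7-O2 rising to a triple bond, and the remaining atoms form an open chain. O4-C8 rises to a double bond, which makes C8 a ketone carbon on the benzene ring. C9-C8 drops to a single bond. C10-C9 rises to a double bond, and C9, C10 and O1 make up the ketene end.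

The one changed group stands on the benzene ring, ortho to the carbon bonded to C8. In the propanoyl member it is a three-carbon ketone chain, attached through its carbonyl carbon. In the 1,3-dioxolan-2-yl member it is a five-membered ring with two oxygens, attached through the carbon between those oxygens. Either way, the attachment atom lies further off from the reacting atoms, with two benzene carbons between it and C8. Each member gives carbon monoxide and an alpha-oxoketene that carries the changed group at the same place on the benzene ring.

Both media use one set of geometries, optimised in the gas phase; the zero of both barriers is the reactant at its lowest located minimum; every barrier below is an electronic energy at B3LYP-D3(BJ)/def2-SVP; gaps of 1.0 kcal/mol or less are left uncalled.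

In the gas phase the barrier is 28.1 kcal/mol for the propanoyl member and 29.9 kcal/mol for the 1,3-dioxolan-2-yl member: the two lie 1.8 kcal/mol apart, and the propanoyl member has the lower barrier.

The propanoyl member's barrier stands at 29.8 kcal/mol and the 1,3-dioxolan-2-yl member's at 31.4 kcal/mol in a conductor-like polarizable continuum model of toluene; between the two lies a gap of 1.6 kcal/mol, the propanoyl member being the lower.

The barriers move by +1.7 kcal/mol for the propanoyl member and by +1.5 kcal/mol for the 1,3-dioxolan-2-yl member between the gas phase and the conductor-like model of toluene; the gap, the 1,3-dioxolan-2-yl member's barrier less the propanoyl member's, goes from +1.8 kcal/mol to +1.6 kcal/mol: a move of 0.2 kcal/mol.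

Taking the counted pairs of the class together, 345 pairs of 238 reactions, a single barrier moves by a median of 1.6 kcal/mol, the gap of a pair by a median of 0.2 kcal/mol, signs left aside; eight of ten gaps stay within 0.5 kcal/mol; the order that is called in the gas phase, in 196 pairs, stands in the conductor-like model of toluene in 185, is turned round in none and is too close to call in 11; this pair is among those counted.

Turning to a further pair of the class, the gap in the gas phase stands for the gap in the conductor-like model of toluene, give or take 0.5 kcal/mol in eight cases of ten; the barriers themselves move at least twice as far: 1.6 kcal/mol in the median against 0.2 kcal/mol; these numbers are on the change of medium alone, not on how true the continuum model is.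

This pair's gap moves by 0.2 kcal/mol, within the allowance of 0.5 kcal/mol; and the order stands: the lower barrier is the propanoyl member's in the gas phase and in the conductor-like model of toluene.

How often such an estimate holds was counted on some computed cases of the class; for further cases it may hold less often.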